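The forecaster saw the drawn structures, the bonds that change, the level of theory, the medium and what was asked; it saw no number from the calculation. The reaction as drawn is `c1(-n2cc(c(-c3c(cccc3)C)n2)C[N:9](CCC[CH2:2][Br:1])CCN2CCN(C)CC2)ccc(cc1)Cl>>c1cccc(c1-c1nn(cc1C[N+:9]1(CCN2CCN(CC2)C)[CH2:2]CCC1)-c1ccc(cc1)Cl)C.[Br-:1]`. The drawing shows a ring closure in which an amine drives out bromide from its own chain. The reactant is neutral. Its N9 bears three carbon groups: a pyrazolylmethyl group, an ethyl arm ending in a piperazine ring, and a four-carbon chain with Br1 on its terminal carbon C2. The pyrazole ring carries a methylphenyl group and a chlorophenyl group. N9-C2 forms and C2-Br1 breaks. The products are a cation with a five-membered ring and the bromide anion.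

The forecaster reasoned that charge must develop when a neutral molecule goes to a separated cation and anion. It thought that only the molecule itself could stabilise that separation in the gas phase, and it expected this to raise the barrier. The forecaster judged N9 fairly electron-rich and bromide a good, polarisable leaving group, and it expected both to lower the barrier. It also thought the four-carbon tether would reach the back of C2 readily. From these opposing arguments the forecaster inferred a single figure for the barrier.

For the geometry, the forecaster reasoned that a charge-separating substitution in this medium should have a late transition state, since ionic character would be rewarded only once the bromide had moved well off. It therefore expected C2-Br1 to be greatly stretched. It expected N9-C2 to be fairly advanced and clearly longer than a finished bond. A strong amine nucleophile and a good leaving group should, it argued, keep that bond from being tight.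

Both energies and geometries were obtained with OrbMol v2, a neural network potential. The scale is gas-phase electronic energy, from the minimum at the start of the path. The step comes out with a reaction energy of 0.6 kcal/mol from one end of the path to the other, where the products stay together as an ion pair. The next question is how high the step climbs. The computation shows a 25.2 kcal/mol barrier. The blind forecast of 22.0 kcal/mol for the barrier was 3.2 kcal/mol too low. A single initial conformer underlies the barrier.

The geometry of the saddle point comes next. GFN2-xTB supplied the bond orders, of Wiberg's kind. The two bonds that change carry an N9-C2 bond order of 0.35 in the transition structure and a C2-Br1 bond order of 0.53. For the breaking bond, the optimised structures have C2-Br1 measuring 1.95 Å at the reactant end of the path and a C2-Br1 distance of 2.51 Å at the transition state. The guess of 2.60 Å for C2-Br1 came out 0.09 Å too long. The forming bond shows N9-C2 at 1.51 Å at the end of the path and an N9-C2 distance of 2.01 Å in the transition structure. The forecast of 2.05 Å for N9-C2 lay 0.04 Å too long. The potential approximates ωB97M-V in def2-TZVPD. The uphill reaction energy belongs to the gas phase. A polar solvent stabilises the ammonium and bromide ions, and there such a ring closure runs downhill.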